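The step in question is `[CH:9]#[N+:4][NH-:7].C[C:3]#[C:6]c1ccccc1Cl>>C[c:3]1[nH:7][n:4][cH:9][c:6]1-c1ccccc1Cl`, and much of it can be read from the drawing alone. On the side of `[CH:9]#[N+:4][NH-:7]`, C9 carries one hydrogen and is triply bonded to N4, which bears the positive formal charge. N7, singly bonded to N4, carries one hydrogen and the negative formal charge. That makes a chain of three heavy atoms, C9, N4 and N7, with one hydrogen on each terminus and none on N4. On the side of `C[C:3]#[C:6]c1ccccc1Cl`, the triple bond joins C3 and C6. C3 carries a methyl group. C6 carries a phenyl ring with a chlorine on the ring carbon next to the point of attachment.

As drawn, from left to right, this step is a 1,3-dipolar cycloaddition of a nitrile imine to an alkyne.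

The drawn product `C[c:3]1[nH:7][n:4][cH:9][c:6]1-c1ccccc1Cl` is a ring of five atoms with its two nitrogens side by side and no formal charge on any atom. In it, C3 still carries the methyl group and now also binds N7, and C6 still carries the chlorophenyl ring and now also binds C9. N7 and C9 each keep their hydrogen, and N4 stands between them. Two bonds form: C9-C6 and N7-C3. The drawing pairs the hydrogen-bearing carbon C9 with the aryl-bearing C6, and N7 with the methyl-bearing C3. What the drawing leaves open is how high the path climbs and where on it the transition state stands.

In what follows, the level is B3LYP-D3(BJ)/def2-SVP in the gas phase, the energies are given in electronic energy and a barrier is counted from the complex of the two partners, unless something else is named. For the bonds named here, the bond orders are of Wiberg's kind, in the IAO basis and the charges are IAO charges.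

The pairs to watch along the path are C9 with C6 and N7 with C3: at 2% of the stretch of the path in which the bonds change, the electronic energy at B3LYP-D3(BJ)/def2-SVP in the gas phase is 12.1 kcal/mol above the complex of the two partners, with C9-C6 at 2.61 Å (bond order 0.07), N7-C3 at 2.57 Å (0.08).

Where does the transition state lie? 23% of the stretch of the path in which the bonds change lies before the transition state. How high does the path climb to it? The calculation gives a barrier of 15.7 kcal/mol at B3LYP-D3(BJ)/def2-SVP in the gas phase, in electronic energy, above the complex of the two partners. Beside it stands a barrier of 15.7 kcal/mol at ωB97M-V/def2-TZVP//B3LYP-D3(BJ)/def2-SVP in the gas phase, in electronic energy, above the complex of the two partners.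

How far have the two forming bonds come there? Early or late is judged here by the bond orders: on average the two forming bonds have come 17% of their way at the transition state (early under 40%, late over 60%), which makes it early; the place on the way, in per cent of the stretch, is a second measure. Along the path the bonds change in one stage.

The pairs C9 with C6 and N7 with C3 come up again here: at 24% of the stretch of the path in which the bonds change, the electronic energy at B3LYP-D3(BJ)/def2-SVP in the gas phase is 15.7 kcal/mol above the complex of the two partners, with C9-C6 at 2.32 Å (bond order 0.23), N7-C3 at 2.34 Å (0.23).

At 24% of that stretch the path is not yet at its end: the energy there lies 113.9 kcal/mol above the minimum at the product end of the path. The step comes out with a reaction energy of -98.2 kcal/mol at B3LYP-D3(BJ)/def2-SVP in the gas phase, in electronic energy, between the minima at the two ends of the path.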